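Where along its path does the saddle point of this step lie, and how does that position stand among the steps of its class?

In `C/[CH:4]=[CH:5]/Cl.Fc1cc(F)cc([C:2](=[O:7])[O:1][OH:9])c1>>C[C@@H:4]1[C@@H:5](Cl)[O:9]1.Fc1cc(F)cc([C:2]([OH:7])=[O:1])c1`, the alkene carbon C4 carries a methyl group and a hydrogen atom, and the alkene carbon C5 carries a chlorine atom and a hydrogen atom. As drawn, the methyl group and the chlorine atom stand on opposite sides of the C4-C5 double bond. The alkene `C/[CH:4]=[CH:5]/Cl` bears nothing else at these two carbons, and its ends differ in what they carry: a carbon group on C4, a halogen on C5. In the other partner, `[O:7]=[C:2]([O:1][OH:9])c1cc(F)cc(F)c1`, the terminal oxygen O9 carries the hydrogen H9 and is joined to O1. O1 is bonded to C2, and C2 is doubly bonded to O7 and singly bonded to a benzene ring. That ring carries two fluorine atoms, each meta to the ring carbon that bears C2, and neither fluorine sits on a reacting atom.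

As drawn, from left to right, this step is an epoxidation of an alkene by a peracid (the Prilezhaev reaction).

O9 is the atom handed over to the alkene. Three bonds form: C4-O9 and C5-O9, which close the new ring on the alkene carbons, and H9-O7, which places the hydrogen on the carbonyl oxygen of the peracid. Two bonds break: O9-H9 and O9-O1. The C4-C5 double bond drops to a single bond. C2-O7 drops to a single bond, and O1-C2 rises to a double bond. The bonds named here change in the same step, with no further species drawn between the two sides. The product `C[C@H:4]1[O:9][C@@H:5]1Cl` is an epoxide, a ring of three atoms, with the methyl group still on C4 and the chlorine atom still on C5. The product `[O:1]=[C:2]([OH:7])c1cc(F)cc(F)c1` is the carboxylic acid that carries the same fluorinated ring: O1 is now its carbonyl oxygen and O7 its hydroxyl oxygen, with the former H9 on O7.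

Energies are electronic, at B3LYP-D3(BJ)/def2-SVP in the gas phase, counted from the complex of the two partners; how far a bond has come means the share made of its change in Wiberg bond order between the path's two ends. The barrier comes to 17.7 kcal/mol, the reaction energy to -60.0 kcal/mol. The saddle point in numbers: C4-O9 1.96 Å (bond order 0.35), C5-O9 2.19 Å (bond order 0.25), H9-O7 1.63 Å (bond order 0.15), O9-H9 1.01 Å (bond order 0.71) and O9-O1 1.84 Å (bond order 0.50). At the saddle point the several forming and breaking bonds have come 28% of their way on the mean; its class, 179 steps computed alike, has a median of 27%, with eight of ten from 23% to 31%: this step lies inside that span. Of these steps the half with a reaction energy of -53.6 kcal/mol or under has its saddle points at a median of 27%, the other half at 29%: in this class the bonds have come less far at the saddle points of the more downhill steps; this step is of the more downhill half. Taken class by class, 167 classes computed alike: the classes' saddle points lie at a median of 26% in the third with the most downhill median reaction energies (-107.9 kcal/mol to -35.0 kcal/mol), 39% in the middle third, 51% in the third at the uphill end (-7.8 kcal/mol to +38.4 kcal/mol); this step's class, at -53.6 kcal/mol, belongs to the first third; for related steps textbooks know this direction, the more downhill the earlier the saddle point, as the Hammond postulate. Within 4 points of the median of this step's class: there lie eight of ten or more of its steps, and so much a next step of the class has to allow for; less far the more downhill that next step is.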